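The reaction `C(/[CH:7]=[CH:4]/c1cc(c(OC)cc1)OC)(O/N=C/c1ccccn1)=O.C1[CH:5]=[CH:9][CH:1]=[CH:6]1>>O(C)c1c(cc([C@@H:4]2[C@@H:5]3C[C@@H:6]([CH:1]=[CH:9]3)[C@H:7]2C(O/N=C/c2ncccc2)=O)cc1)OC` joins two molecules. In the substrate, `O(C)c1ccc(cc1OC)/[CH:4]=[CH:7]/C(O/N=C/c1ncccc1)=O`, C4 bears a benzene ring with two methoxy groups and C7 bears the carbonyl carbon of an ester. The single-bonded oxygen of that ester is attached to an oxime nitrogen, and the oxime carbon carries a pyridine ring. The cyclopentadiene, `[CH:5]1C[CH:6]=[CH:1][CH:9]=1`, is a five-membered ring. Its double bonds are C5-C9 and C1-C6, joined by the single bond C9-C1. In the product, C4-C5 and C7-C6 form, C4-C7, C5-C9 and C1-C6 drop to single bonds, and C9-C1 becomes a double bond. The methylene carbon of the cyclopentadiene bridges C5 and C6 in the product.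

In kind, the step is a Diels-Alder reaction.

The forecaster was given the structures, the changing bonds, the method and the questions, and no number. The forecaster reasoned that the cyclopentadiene would pay no penalty for its shape, which should keep the barrier down. The forecaster thought the oxime ester would be a somewhat stronger acceptor than an ordinary alkyl ester, and that this should lower the barrier a little. It expected the dimethoxyphenyl group on C4 to work against this. Its donation into the alkene would be partly lost at the reacting carbon, and a disubstituted alkene of this type should react clearly slower than a simple acrylate. The forecaster also reasoned that an electronic energy in the gas phase would carry no thermal or entropic cost, and that contact between the large substrate and the cyclopentadiene would lower the number further. For the geometry, the forecaster argued that the carbonyl would polarize the alkene and make C4 the electrophilic end, so that its bond should normally run ahead. It expected the aryl group to reduce this by donating into C4, so that the difference should be mild. C4-C5 would then be slightly shorter than C7-C6 at the saddle.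

OrbMol v2 (a neural network potential) provided the energies and coordinates. The potential mimics ωB97M-V/def2-TZVPD. A small network taught on similar steps at the potential's target DFT level corrected both geometries and energies. The scale is gas-phase electronic energy, from the separate molecules.

The computation yields a 14.9 kcal/mol barrier for this step. The blind forecast of 13.0 kcal/mol for the barrier lay 1.9 kcal/mol too low. The step as a whole carries a reaction energy that comes to -26.1 kcal/mol between the separate, relaxed molecules of the two sides. The path was followed from one starting conformer.

GFN2-xTB supplied charges and Wiberg bond orders. The alkene of the substrate shows a bond order of 1.40 for C4-C7 at the saddle. The ring of the cyclopentadiene has a bond order of 1.44 for C5-C9, a bond order of 1.42 for C9-C1 and a bond order of 1.45 for C1-C6. The bonds that form appear with a bond order of 0.36 for C4-C5 and a bond order of 0.30 for C7-C6.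

The new bonds come to a C4-C5 distance of 1.57 Å at the end of the path and a C7-C6 distance of 1.55 Å at the product end. The saddle-point geometry has a C4-C5 length of 2.14 Å at the saddle point. The guess of 2.20 Å for C4-C5 lay 0.06 Å too long. Across the other reacting pair of carbons stands a C7-C6 distance of 2.22 Å in the transition state. The guess of 2.30 Å for C7-C6 was 0.08 Å too long. The carbonyl group on the alkene lies under the diene (endo), and the other approach is not told here.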